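The bonds to be made and broken are read off the labelled reaction `CC(=O)[N-:3]/[N+:9](C)=[N:1]/C.C[C:7](CC#N)=[CH2:8]>>CC(=O)[N:3]1[N:9](C)[N:1](C)[C@@:7](C)(CC#N)[CH2:8]1`. As drawn, from left to right, this step is a 1,3-dipolar cycloaddition of an azimine to an alkene. Two bonds form, N1-C7 and N3-C8, and neither molecule is cut apart: N1-N9 drops to a single bond, and C7-C8 drops to a single bond. The azimine `CC(=O)[N-:3]/[N+:9](C)=[N:1]/C` is an open chain of three nitrogens, with N9 in the middle, between N3 and N1. As drawn, N3 bears the formal negative charge, N9 bears the formal positive charge, and N9 is doubly bonded to N1. N3 carries an acetyl group, N9 a methyl group and N1 a methyl group, so each nitrogen of the chain has one carbon substituent and none has a hydrogen. The alkene `C[C:7](CC#N)=[CH2:8]` has its two substituents on one carbon: C7 carries a methyl group and a cyanomethyl group, while C8 is a methylene end with two hydrogens. The new connections pair the ends of the two chains in one definite way. N1, with its methyl group, joins C7, the substituted carbon; N3, with its acetyl group, joins C8, the methylene end. The product `CC(=O)[N:3]1[CH2:8][C@:7](C)(CC#N)[N:1](C)[N:9]1C` is a saturated five-membered ring of three adjacent nitrogens and two adjacent carbons, and it is drawn with no formal charges. Around the ring the atoms run N3, N9, N1, C7, C8, and C8 is bonded back to N3. C7 is now a stereocentre with four different substituents: N1, C8, the methyl group and the cyanomethyl group. Each of the three nitrogens keeps the substituent it had in the chain. The cyano group stands one methylene away from C7, and its bonds are absent from the list of those that change; the same goes for the carbonyl of the acetyl group on N3. The transition state of this step has the endo shape, and a path followed down from that saddle point on both sides joins the complex of the two molecules to the product. Counted from the complex of the two partners, the energies are electronic, at B3LYP-D3(BJ)/def2-SVP in the gas phase; how far a bond has come is measured by the share made of its change in Wiberg bond order from end to end of the path. 15.2 kcal/mol up to the saddle point, -26.8 kcal/mol from end to end of the path. The saddle point in numbers: N1-C7 2.20 Å (bond order 0.35) and N3-C8 2.06 Å (bond order 0.40). At the saddle point the two forming bonds have come 38% of their way on the mean; its class, 45 steps computed alike, has a median of 39%, with eight of ten from 35% to 41%: this step lies inside that span. Cut in two at their median reaction energy, -26.9 kcal/mol, these steps part so: the more downhill half has its saddle points at a median of 38%, the other half at 40%: in this class the bonds have come less far at the saddle points of the more downhill steps; this step is of the less downhill half. Three classes computed alike, in the order of their median reaction energies, each with that median and with the median of how far the bonds have come at its saddle points: a 1,3-dipolar cycloaddition of an azomethine ylide to an alkene, 258 steps: -43.0 kcal/mol, 27%; this step's class, 45 steps: -26.9 kcal/mol, 39%; a loss of carbon dioxide from a 1,3,4-oxathiazol-2-one to a nitrile sulfide, 44 steps: +8.6 kcal/mol, 62%. In this step's class the bonds have come within 4 points of the class's median in eight of ten or more of the steps: so much to allow for on a next step of the class; less far the more downhill that next step is.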